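`CS[C@H]1[C@H](C)[C@@:9]2(C)[N:7]=[CH:8][C@@H:6]1[N:1]=[N:4]2`

Two bonds have to break: C9-N4 and N1-C6. No bond forms between atoms that were apart. The rest is a change of order. N4-N1 rises to a triple bond, and that pair leaves as dinitrogen, `[N:1]#[N:4]`. C9-N7 rises to a double bond. C6-C8 rises to a double bond. C8-N7 drops to a single bond.

Now the starting structure. In `CS[C@@H]1[C@@H:6]2[CH:8]=[N:7][C@@:9](C)([N:4]=[N:1]2)[C@H]1C`, C9 and C6 are the bridgeheads, and three bridges of two atoms each join them. One bridge is the doubly bonded nitrogen pair N1 and N4. The second is N7 and C8, also doubly bonded. The third is two saturated carbons: the one on C6 carries the methylsulfanyl group, and the one on C9 carries a methyl group. C9 carries a methyl group of its own as well.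

Once the two bonds to the nitrogen pair are gone, that bridge has left. The product `CS[C@@H]1[CH:6]=[CH:8][N:7]=[C:9](C)[C@H]1C` is a six-membered ring. Its ring nitrogen is N7, bonded to C9 and C8.

I have the bonds. Now the open questions. How high is the saddle point on the way there? How much does that height depend on the method applied to the same structures?

I fix my convention now: barriers are counted from the reactant at its lowest located minimum; unless something else is named they are given in electronic energy, in the gas phase, at ωB97M-V/def2-TZVP//B3LYP-D3(BJ)/def2-SVP. For this step the calculation finds a barrier of 9.7 kcal/mol in electronic energy above the reactant at its lowest located minimum at ωB97M-V/def2-TZVP//B3LYP-D3(BJ)/def2-SVP in the gas phase. I take that as my reference and move on.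

Next I keep the structures and change the method. Side by side, the barrier in electronic energy above the reactant at its lowest located minimum in the gas phase, always with the saddle point and the minima on both sides as optimised at B3LYP-D3(BJ)/def2-SVP, comes to 5.9 kcal/mol at B3LYP-D3(BJ)/def2-SVP, 8.7 kcal/mol at M06-2X/6-31G(d), 8.6 kcal/mol at PBE0-D3(BJ)/def2-TZVP, 9.5 kcal/mol at ωB97X-D/6-311+G(d,p) and 9.7 kcal/mol at ωB97M-V/def2-TZVP. My second reference is a barrier of 5.9 kcal/mol in electronic energy above the reactant at its lowest located minimum at B3LYP-D3(BJ)/def2-SVP in the gas phase. I take the comparisons with it one at a time. In electronic energy in the gas phase, the change from B3LYP-D3(BJ)/def2-SVP to M06-2X/6-31G(d)//B3LYP-D3(BJ)/def2-SVP raises the barrier, counted from the reactant at its lowest located minimum, by 2.7 kcal/mol. Next, in electronic energy in the gas phase, the change from B3LYP-D3(BJ)/def2-SVP to PBE0-D3(BJ)/def2-TZVP//B3LYP-D3(BJ)/def2-SVP raises the barrier, counted from the reactant at its lowest located minimum, by 2.7 kcal/mol. Then, in electronic energy in the gas phase, the change from B3LYP-D3(BJ)/def2-SVP to ωB97X-D/6-311+G(d,p)//B3LYP-D3(BJ)/def2-SVP raises the barrier, counted from the reactant at its lowest located minimum, by 3.6 kcal/mol.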